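On the left side of `C/[CH:4]=[CH:3]/[CH2:1][SiH2:2]Cc1ccccc1>>C[C@@H:4]([CH:3]=[CH2:1])[SiH2:2]Cc1ccccc1`, the silicon atom Si2 carries two hydrogens and a benzyl group, and its fourth bond goes to the methylene carbon C1. C1 is joined to C3, C3 is double-bonded to C4, and C4 carries a methyl group and one hydrogen. On the right side, Si2 is bonded to C4, which keeps its methyl group and its hydrogen, and C3 and C1 make up a vinyl group with C1 as its methylene end. The benzyl group and the two hydrogens stay on Si2.

At silicon, Si2-C4 forms and Si2-C1 breaks. Along the carbon chain, C1-C3 rises to a double bond and C3-C4 drops to a single bond. In the drawing, Si2 has moved from one end of the chain C1, C3, C4 to the other, and C3 holds no bond to Si2 on either side. The step drawn here, read from left to right, is a 1,3-silyl shift of an allylsilane.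

What stands open is where the transition state lies, how high the barrier is, and how the two silicon-carbon bonds look along the way. What follows is electronic energy at B3LYP-D3(BJ)/def2-SVP in the gas phase wherever nothing else is named, with each barrier counted from the minimum at the reactant end of the path. The bond orders are of Wiberg's kind, in the IAO basis and the charges are IAO charges. The path runs in one stage.

The atoms to look at are Si2, C1 and C4. How long are Si2-C4 and Si2-C1 near the start of the stretch in which they change? 2% into the stretch of the path in which the bonds change, the electronic energy at B3LYP-D3(BJ)/def2-SVP in the gas phase stands at 25.8 kcal/mol above the minimum at the reactant end of the path; Si2-C4 is 2.81 Å long (bond order 0.04), Si2-C1 is 1.94 Å long (0.80).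

C3 stands between C1 and C4 in the chain. Where does the transition state lie? The transition state comes at 52% of the stretch of the path in which the bonds change. And by the bond orders of Si2-C4 and Si2-C1? The two forming and breaking bonds have made 51% of their change in bond order at the transition state, on average: by that measure (under 40% early, over 60% late) it is central; where it lies on the way, in per cent of the stretch, is another measure.

How high is the barrier on the way from `C/C=C/C[SiH2]Cc1ccccc1` to `C=C[C@H](C)[SiH2]Cc1ccccc1`? The calculation gives a barrier of 52.0 kcal/mol in electronic energy above the minimum at the reactant end of the path at B3LYP-D3(BJ)/def2-SVP in the gas phase. Beside it stands a barrier of 49.9 kcal/mol in electronic energy above the minimum at the reactant end of the path at ωB97M-V/def2-TZVP//B3LYP-D3(BJ)/def2-SVP in the gas phase.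

Back to Si2, and to its distances from C4 and C1. How do these two bonds stand around the middle of the stretch? 51% into the stretch of the path in which the bonds change, the electronic energy at B3LYP-D3(BJ)/def2-SVP in the gas phase stands at 52.0 kcal/mol above the minimum at the reactant end of the path; Si2-C4 is 2.34 Å long (bond order 0.25), Si2-C1 is 2.33 Å long (0.26). At 51% of that stretch the path is not yet at its end: the energy there lies 48.2 kcal/mol above the minimum at the product end of the path. The whole step carries a reaction energy of 3.8 kcal/mol in electronic energy between the minima at the two ends of the path at B3LYP-D3(BJ)/def2-SVP in the gas phase.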